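Question: for the step `Fc1ccc([C@@H:1]2[CH2:9][CH:6]=[N:2]2)cc1>>Fc1ccc(/[CH:1]=[N:2]\[CH:6]=[CH2:9])cc1`, which bonds change, and how high is the barrier?

C1 carries one hydrogen and a para-fluorophenyl group, and it is the one stereocentre of the reactant `Fc1ccc([C@@H:1]2[CH2:9][CH:6]=[N:2]2)cc1`. Its two other neighbours are N2 and C9, a methylene carbon with two hydrogens. C9 is joined to C6, which carries one hydrogen and stands in a double bond to N2. No substituent other than the aryl group is present, and the fluorine stands para to C1 on the benzene ring. Read as a whole, the reactant holds a four-membered ring of three carbons and one nitrogen, with one double bond in that ring.

The product `[CH2:9]=[CH:6]/[N:2]=[CH:1]\c1ccc(F)cc1` has no ring apart from the benzene ring. It is an open chain: the aryl group stands on C1, C1 is double-bonded to N2, N2 is singly bonded to C6, and C6 is double-bonded to C9, now a terminal methylene carbon. C1 and C6 each keep their hydrogen and C9 keeps both of its hydrogens, so no hydrogen moves between atoms in this step.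

The two drawings, set side by side, give the bonds. C9-C1 breaks, and no new bond joins atoms that were apart. C6-N2 drops to a single bond. C9-C6 rises to a double bond. N2-C1 rises to a double bond. Every bond of the four-membered ring changes, while the bond from C1 to the aryl group and the whole fluorophenyl group stay as drawn. The stereocentre at C1 is gone in the product. The step is a ring opening, and what remains is the height of its barrier.

No structure was relaxed in a solvent: each number there rests on single points at the gas-phase geometries and is set against the gas phase; energies are electronic, at B3LYP-D3(BJ)/def2-SVP, the barrier counted from the minimum at the reactant end of the path; 0.5 kcal/mol or less counts as about the same.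

The ring opening has a barrier of 34.7 kcal/mol in the gas phase in the calculation.

In acetonitrile the conductor-like model raises the barrier by 0.1 kcal/mol and SMD raises it by 1.1 kcal/mol: the first counts as about the same as in the gas phase.

In toluene the conductor-like model leaves the barrier unchanged to the tenth of a kcal/mol and SMD raises it by 1.0 kcal/mol: the first counts as about the same as in the gas phase.

In the conductor-like model the barrier comes out about the same in acetonitrile and in toluene: 0.1 kcal/mol apart.

Charges are IAO charges.

The labelled atoms are C1, C9, C6 and N2, the atoms of the ring as drawn, and at them C9-C1 breaks, C6-N2 drops to a single bond, C9-C6 rises to a double bond and N2-C1 rises to a double bond.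

At the transition state the labelled atoms bear about as much charge, signs aside, as at the reactant end of the path.

Of every 100 steps computed alike whose labelled atoms bear about as much charge, signs aside, at the transition state, acetonitrile in the conductor-like model lowers the barrier in 48, leaves it about the same in 35 and raises it in 17: this step is one of the 35 with about the same barrier; in SMD acetonitrile raises this step's barrier.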